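`[BH3-:9][NH3+:1].c1coc(C[CH:2]=[O:4])c1`

Two bonds must form, H1-O4 and H9-C2, and two must break, H1-N1 and B9-H9. C2-O4 drops to a single bond. That much the drawing demands; a careful reader next asks what stands where. In `[BH3-:9][NH3+:1]`, B9 is joined to N1, with the formal negative charge on B9 and the formal positive charge on N1. H9 is bonded to B9, and H1 to N1. In `c1coc(C[CH:2]=[O:4])c1`, C2 is doubly bonded to O4, and a methylene group joins C2 to a ring. That ring has five members as drawn, one of them an oxygen.

As drawn, from left to right, this step is a transfer of two hydrogens from an amine borane to a carbonyl group.

So much for the structures. What remains open has to be put as questions, and each needs a measure of the bonds. By bond order is meant the Wiberg bond order in the IAO basis. Where along the path does the transition state lie? Do the bonds change in one stage, or one after the other? At the transition state, which bonds have gone further? How high is the barrier, and what is the reaction energy? Each answer has to name its footing. The level is B3LYP-D3(BJ)/def2-SVP in the gas phase and the energies are given in electronic energy, unless something else is named; a barrier is counted from the complex of the two partners.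

Start with what there is to look at: each hydrogen and its two neighbours, H1 with N1 and O4, H9 with B9 and C2. Four lengths and four bond orders describe them. 1% into the stretch of the path in which the bonds change, the electronic energy at B3LYP-D3(BJ)/def2-SVP in the gas phase stands at 2.7 kcal/mol above the complex of the two partners; H1-O4 is 1.78 Å long (bond order 0.07), H9-C2 is 2.05 Å long (0.06), H1-N1 is 1.03 Å long (0.83), B9-H9 is 1.23 Å long (0.90).

Next question: where, along this stretch, does the top of the climb stand? The transition state comes at 45% of the stretch of the path in which the bonds change. And how is that position to be judged by the bond changes themselves? Judged by how far the bond changes have come, the transition state is early.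

How high is that top? A sceptic wants it from two sides. The climb to the transition state comes out as a barrier in electronic energy above the complex of the two partners at B3LYP-D3(BJ)/def2-SVP in the gas phase that comes to 8.1 kcal/mol. Beside it stands a barrier in electronic energy above the complex of the two partners at ωB97M-V/def2-TZVP//B3LYP-D3(BJ)/def2-SVP in the gas phase that comes to 12.2 kcal/mol.

Now the bonds themselves. Do they change in one stage or in more? This question needs an answer of its own, separate from the height. Along the path the bonds change in one stage.

That leaves where each bond reaches the middle of its change, taken pair by pair. For the two bonds that form, H1-O4 reaches half of its change at 53% of the stretch of the path in which the bonds change, and H9-C2 reaches half of its change at 48% of that stretch. For the two bonds that break, H1-N1 reaches half of its change at 53% of that stretch, and B9-H9 reaches half of its change at 47% of that stretch.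

Those positions belong to the whole stretch. At the transition state itself, how do the pairs compare? At the transition state, H1-O4 is less advanced than H9-C2. Turning to the bonds that break, at the transition state, H1-N1 is less advanced than B9-H9.

One more place to look lies past the top. Are H1 and H9 by then bonded to O4 and C2, and what remains of their old bonds to N1 and B9? 76% into the stretch of the path in which the bonds change, the electronic energy at B3LYP-D3(BJ)/def2-SVP in the gas phase stands at 8.5 kcal/mol below the complex of the two partners; H1-O4 is 0.99 Å long (bond order 0.74), H9-C2 is 1.12 Å long (0.82), H1-N1 is 1.66 Å long (0.14), B9-H9 is 1.73 Å long (0.12). At 76% of that stretch the path is not yet at its end: the energy there lies 11.6 kcal/mol above the minimum at the product end of the path. The calculation gives a reaction energy in electronic energy between the minima at the two ends of the path at B3LYP-D3(BJ)/def2-SVP in the gas phase that comes to -20.1 kcal/mol.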